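Notes to self, on `CC[CH:3]=[N+:7]=[N-:4].C[C:9]#[C:2]C1CCC1>>CC[C@H:3]1[N:7]=[N:4][C:9](C)=[C:2]1C1CCC1`. An ethyl group and one hydrogen sit on C3, the carbon end of the diazo unit. On the alkyne, a cyclobutyl ring sits on C2 and a methyl group on C9. Two bonds form, C3-C2 and N4-C9. C3-N7 drops to a single bond, and C2-C9 is drawn triple on the left and double on the right. The product is a five-membered ring holding C3, N7, N4, C9 and C2, with C3 now tetrahedral.

As drawn, from left to right, this step is a 1,3-dipolar cycloaddition of a diazo compound to an alkyne.

The forecaster reasoned that neither partner was activated. It expected a poorly matched pair of orbitals, the filled one of the dipole and the empty one of the alkyne. The forecaster judged that having the ethyl-bearing C3 meet the cyclobutyl-bearing C2 would add to the barrier. It concluded that the barrier should lie toward the upper end of the range for such additions to simple alkynes. For the energy of the step, the forecaster reasoned that trading two pi bonds for two sigma bonds would release a great deal. It thought that using up a high-energy diazo compound would help further. It expected the new ring to give part of that back.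

Now the barrier itself; for everything below, the level is ωB97M-V/def2-TZVP//B3LYP-D3(BJ)/def2-SVP in the gas phase, the energies are given in electronic energy and a barrier is counted from the separated molecules, unless something else is named. The saddle point comes out at a barrier of 16.0 kcal/mol at ωB97M-V/def2-TZVP//B3LYP-D3(BJ)/def2-SVP in the gas phase, in electronic energy, above the separated molecules. The blind forecast of 19.0 kcal/mol for the barrier in electronic energy above the separated molecules at ωB97M-V/def2-TZVP//B3LYP-D3(BJ)/def2-SVP in the gas phase proved 3.0 kcal/mol too high.

Next, the kind of energy. Zero-point energy comes in first, with a barrier of 17.1 kcal/mol at ωB97M-V/def2-TZVP//B3LYP-D3(BJ)/def2-SVP in the gas phase, in electronic energy with zero-point energy, above the separated molecules. Enthalpy gives a barrier of 16.5 kcal/mol at ωB97M-V/def2-TZVP//B3LYP-D3(BJ)/def2-SVP in the gas phase, in enthalpy, above the separated molecules. The harmonic free energy comes out as a barrier of 31.0 kcal/mol at ωB97M-V/def2-TZVP//B3LYP-D3(BJ)/def2-SVP in the gas phase, in free energy (harmonic, 1 atm), above the separated molecules.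

Grimme's treatment of low modes places each vibration's entropy between that of a harmonic oscillator and that of a free rotor, closer to the rotor the softer the vibration, while zero-point energy and enthalpy stay harmonic. That treatment gives a barrier of 30.8 kcal/mol at ωB97M-V/def2-TZVP//B3LYP-D3(BJ)/def2-SVP in the gas phase, in free energy (low modes after Grimme, 1 atm), above the separated molecules. On the molar standard state, the harmonic route gives a barrier of 29.1 kcal/mol at ωB97M-V/def2-TZVP//B3LYP-D3(BJ)/def2-SVP in the gas phase, in free energy (harmonic, 1 M), above the separated molecules. The same standard state with Grimme's low modes gives a barrier of 28.9 kcal/mol at ωB97M-V/def2-TZVP//B3LYP-D3(BJ)/def2-SVP in the gas phase, in free energy (low modes after Grimme, 1 M), above the separated molecules.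

So far the zero has been the separated molecules. The complex of the two partners is another place to start. Counted from there, the saddle point stands at a barrier of 20.0 kcal/mol at ωB97M-V/def2-TZVP//B3LYP-D3(BJ)/def2-SVP in the gas phase, in electronic energy, above the complex of the two partners. The molar harmonic free energy from that same complex gives a barrier of 23.7 kcal/mol at ωB97M-V/def2-TZVP//B3LYP-D3(BJ)/def2-SVP in the gas phase, in free energy (harmonic, 1 M), above the complex of the two partners.

Last, where the step leads. The step has a reaction energy of -58.0 kcal/mol at ωB97M-V/def2-TZVP//B3LYP-D3(BJ)/def2-SVP in the gas phase, in electronic energy, between the separate, relaxed molecules of the two sides. The blind forecast of -42.0 kcal/mol for the reaction energy in electronic energy between the separate, relaxed molecules of the two sides at ωB97M-V/def2-TZVP//B3LYP-D3(BJ)/def2-SVP in the gas phase proved 16.0 kcal/mol too high. The path shows a reaction energy of -54.0 kcal/mol at ωB97M-V/def2-TZVP//B3LYP-D3(BJ)/def2-SVP in the gas phase, in electronic energy, between the minima at the two ends of the path. The path also shows a reaction energy of -49.2 kcal/mol at B3LYP-D3(BJ)/def2-SVP in the gas phase, in electronic energy, between the minima at the two ends of the path.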